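`CC[C@@:4]([CH2:6]C)([O-:8])[C:7](c1ccco1)=[O:9]`

C6-C7 has to form and C4-C6 has to break as you go across `CC[C@@:4]([CH2:6]C)([O-:8])[C:7](c1ccco1)=[O:9]>>CC[C:4](=[O:8])[C@:7](c1ccco1)([CH2:6]C)[O-:9]`. As drawn, from left to right, this step is an alpha-ketol rearrangement of an alkoxide, a carbon group passing from the carbinol carbon to the carbonyl carbon. Start on the left. C4 carries O8, which holds the negative charge, and two ethyl groups; C6 is the methylene end of one of them. Next door sits C7, the carbonyl carbon, with O9 and the furan ring. On the right, O8 is the carbonyl oxygen on C4, and O9 holds the charge on C7. So O8-C4 rises to a double bond and C7-O9 drops to a single bond. What do you need to ask? How long are the two bonds at the saddle point, how far has each one come, and what happens to the charge on the carbon that travels?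

Take the lengths. The bond to be broken begins with a C4-C6 distance of 1.56 Å at the reactant end of the path, and the new bond ends with a C6-C7 distance of 1.56 Å at the product end of the path. Between those ends, the optimised saddle point has C6-C7 at 2.20 Å and C4-C6 at 2.16 Å at the transition state. To compare bonds by progress you need a scale: the bond orders are of Wiberg's kind, in the IAO basis and the charges are IAO charges, at B3LYP-D3(BJ)/ma-def2-SVP (with p functions on hydrogen). So how far has each one come? C6-C7 has covered 33% of the way to its product bond order at the transition state, and C4-C6 has covered 66% of the way to its product bond order. As for the pair, at the transition state, C6-C7 is less advanced than C4-C6. What about the two carbon-oxygen bonds? The same structure has an O8-C4 bond order of 1.46 at the transition state and a C7-O9 bond order of 1.43.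

Now the travelling carbon: C6 shows a charge of -0.26 e on C6 at the reactant end of the path and a charge of -0.32 e on C6 at the transition state. And the carbon receiving it? C7 shows a charge of 0.33 e on C7 at the reactant end of the path and a charge of 0.26 e on C7 at the transition state.

Where does this point lie along the path? The saddle point is central, and the path has a single stage.

How high is the climb, then? The setting, unless another is named: electronic energy, ωB97M-V/def2-TZVP//B3LYP-D3(BJ)/ma-def2-SVP (with p functions on hydrogen), a conductor-like polarizable continuum model of water, with a barrier measured from the minimum at the reactant end of the path; the geometries were optimised in that medium too. The calculation gives a barrier of 21.2 kcal/mol at ωB97M-V/def2-TZVP//B3LYP-D3(BJ)/ma-def2-SVP (with p functions on hydrogen) in a conductor-like polarizable continuum model of water, in electronic energy, above the minimum at the reactant end of the path. And where does the step end? It closes with a reaction energy of -5.9 kcal/mol at ωB97M-V/def2-TZVP//B3LYP-D3(BJ)/ma-def2-SVP (with p functions on hydrogen) in a conductor-like polarizable continuum model of water, in electronic energy, between the minima at the two ends of the path.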